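`O=[C:8]([N:9]=[N+:2]=[N-:7])[c:6]1cccc(C2CCCC2)c1`

A: The carbonyl carbon C8 stands between two groups: an azide chain, bound through N9, and a benzene ring, bound through C6. That ring carries a cyclopentyl group meta to C6.

B: And the azide chain as drawn?

A: N9 is bonded to C8 and to N2, N2 bears the formal plus, and N7 at the end of the chain bears the formal minus. C8 also holds the carbonyl oxygen, which has no label and is doubly bonded on both sides of the reaction. The reaction as drawn is `O=[C:8]([N:9]=[N+:2]=[N-:7])[c:6]1cccc(C2CCCC2)c1>>[N:7]#[N:2].O=[C:8]=[N:9][c:6]1cccc(C2CCCC2)c1`.

B: Compare the two sides for me. What leaves?

A: N2 and N7 leave as dinitrogen, `[N:7]#[N:2]`. So N9-N2 breaks. N2-N7, drawn double in the azide, ends as the triple bond of dinitrogen.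

B: That leaves N9 with a single neighbour, C8. What does the other product say?

A: In `O=[C:8]=[N:9][c:6]1cccc(C2CCCC2)c1` the benzene ring stands on nitrogen, with the cyclopentyl group in its old place on the ring. C6-N9 forms and C6-C8 breaks. C8-N9 rises to a double bond, and C8 ends as the carbon of the isocyanate, doubly bonded to oxygen and to N9.

B: So the aryl group changes partners, from carbon to nitrogen, while dinitrogen goes. Is any bond of the cyclopentyl group among the changes?

A: None of its bonds changes. Two bonds break and one forms, and all of this belongs to one step with one saddle point.

B: How high is that saddle point?

A: No structure was relaxed in a solvent: each number there rests on single points at the gas-phase geometries and is set against the gas phase; energies are electronic, at B3LYP-D3(BJ)/def2-SVP, the barrier counted from the minimum at the reactant end of the path; 0.5 kcal/mol or less counts as about the same. The calculation gives this step a barrier of 40.9 kcal/mol in the gas phase.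

B: For acetonitrile, the conductor-like model lowers the barrier by 2.5 kcal/mol; SMD lowers it by 1.9 kcal/mol.

A: For toluene, the conductor-like model lowers the barrier by 1.4 kcal/mol; SMD lowers it by 0.8 kcal/mol.

B: Acetonitrile leaves the barrier 1.1 kcal/mol below where toluene leaves it, both in the conductor-like model.

A: By charge is meant the IAO charge. The labelled atoms are the ring carbon C6, the carbonyl carbon C8 and the three azide nitrogens N9, N2 and N7: C6-N9 forms, C6-C8 and N9-N2 break, C8-N9 rises to a double bond, and N2-N7 ends as a triple bond.

B: At the transition state the labelled atoms bear 0.39 e less charge, signs aside, than at the reactant end of the path.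

A: Take 100 steps computed alike whose labelled atoms bear over 0.10 e less charge, signs aside, at the transition state: acetonitrile in the conductor-like model lowers the barrier in 31 of them, leaves it about the same in 35 and raises it in 34; this step is among the 31 with the lower barrier; in SMD acetonitrile lowers this step's barrier. With the geometries unchanged, a better level, ωB97M-V/def2-TZVP, gives this step a gas-phase barrier of 31.7 kcal/mol.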